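`Cc1cc(C=O)c[n:7][c:8]1[N:3]=[N+:5]=[N-:9]`

What sits at the reacting atoms? C8 carries the azide through N3, and the ring nitrogen N7 is its direct neighbour in the six-membered ring. N7 bears no group of its own. On its other side, C8 is bonded to the ring carbon that holds the methyl group, and the formyl group stands on a ring carbon two bonds away from N7. The step as drawn is `Cc1cc(C=O)c[n:7][c:8]1[N:3]=[N+:5]=[N-:9]>>Cc1cc(C=O)c[n:7]2[c:8]1[n:3][n:5][n:9]2`.

As drawn, from left to right, this step is an azide-tetrazole ring closure.

What changes in the drawing? The new bond N7-N9 forms, and N7, C8, N3, N5 and N9 make a five-membered ring fused to the six-membered one. No bond breaks as drawn.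

What could be said from these structures alone? The forecaster reasoned that the barrier would be set mainly by the need to bend the azide toward N7. It also expected some charge to localize in the ring. The formyl group should make N7 a weaker nucleophile and should slow the closure. The methyl group next to C8 should add little. The forecaster expected the closed form to lie below the open azide. It reasoned that the new ring would gain a further electron sextet. It also thought that the charge separation on the bridgehead nitrogen would cost energy. The formyl group should make the closed form less favoured as well.

A barrier is a bare figure until its terms are named, so those come next. What follows is electronic energy at ωB97M-V/def2-TZVP on geometries from B3LYP-D3(BJ)/def2-SVP in the gas phase, with each barrier counted from the reactant at its lowest located minimum, wherever nothing else is named.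

How high is the saddle point on those terms? The calculation arrives at a barrier of 19.8 kcal/mol in electronic energy above the reactant at its lowest located minimum at ωB97M-V/def2-TZVP//B3LYP-D3(BJ)/def2-SVP in the gas phase. The blind forecast of 22.0 kcal/mol for the barrier in electronic energy above the reactant at its lowest located minimum at ωB97M-V/def2-TZVP//B3LYP-D3(BJ)/def2-SVP in the gas phase proved 2.2 kcal/mol too high.

Is that figure tied to one level? The geometries can stay as they are while the energy is evaluated anew. On the geometries optimised at B3LYP-D3(BJ)/def2-SVP, the saddle point's and those of the minima on both sides, the barrier in electronic energy above the reactant at its lowest located minimum in the gas phase comes to 20.0 kcal/mol at B3LYP-D3(BJ)/def2-SVP, 18.0 kcal/mol at B3LYP/6-31G(d), 22.2 kcal/mol at M06-2X/6-311+G(d,p), 20.3 kcal/mol at PBE0-D3(BJ)/def2-SVP and 19.8 kcal/mol at ωB97M-V/def2-TZVP.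

How far does each stand from the level that made the geometries? Which one sits beneath it?
With B3LYP-D3(BJ)/def2-SVP as the reference, B3LYP/6-31G(d)//B3LYP-D3(BJ)/def2-SVP gives a barrier, counted from the reactant at its lowest located minimum, that is 2.0 kcal/mol lower, in electronic energy in the gas phase. And which one sits above it? With B3LYP-D3(BJ)/def2-SVP as the reference, M06-2X/6-311+G(d,p)//B3LYP-D3(BJ)/def2-SVP gives a barrier, counted from the reactant at its lowest located minimum, that is 2.2 kcal/mol higher, in electronic energy in the gas phase. What of the remaining hybrid functional? With B3LYP-D3(BJ)/def2-SVP as the reference, PBE0-D3(BJ)/def2-SVP//B3LYP-D3(BJ)/def2-SVP moves the barrier, counted from the reactant at its lowest located minimum, by no more than 0.3 kcal/mol, in electronic energy in the gas phase: the two values count as about the same.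

Does a surrounding continuum move the saddle point relative to the open azide? The answer has to be asked for each solvent and each model separately. The barrier, counted from the reactant at its lowest located minimum, moves by 0.4 kcal/mol on the way from the gas phase into a conductor-like polarizable continuum model of toluene, at B3LYP-D3(BJ)/def2-SVP, in electronic energy: the two values count as about the same. The second solvent comes with two models. The barrier, counted from the reactant at its lowest located minimum, moves by 0.9 kcal/mol on the way from the gas phase into a conductor-like polarizable continuum model of acetonitrile, at B3LYP-D3(BJ)/def2-SVP, in electronic energy: the two values count as about the same. The barrier, counted from the reactant at its lowest located minimum, falls by 1.7 kcal/mol on the way from the gas phase into the SMD (solvation model based on density) continuum model of acetonitrile, at B3LYP-D3(BJ)/def2-SVP, in electronic energy.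

Where does the step lead? The path ends with a reaction energy of 1.7 kcal/mol in electronic energy between the minima at the two ends of the path at B3LYP-D3(BJ)/def2-SVP in the gas phase. It also has a reaction energy of -4.3 kcal/mol in electronic energy between the minima at the two ends of the path at ωB97M-V/def2-TZVP//B3LYP-D3(BJ)/def2-SVP in the gas phase. The closure shows a reaction energy of -4.3 kcal/mol in electronic energy between the reactant and the product, each at its lowest located minimum at ωB97M-V/def2-TZVP//B3LYP-D3(BJ)/def2-SVP in the gas phase. The blind forecast of -4.0 kcal/mol for the reaction energy in electronic energy between the reactant and the product, each at its lowest located minimum at ωB97M-V/def2-TZVP//B3LYP-D3(BJ)/def2-SVP in the gas phase proved 0.3 kcal/mol too high, which counts as a hit.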